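We begin with what the drawing gives us, and one molecule on the board is `CC/[CH:2]=[N+:8](/C)[CH2-:4]`. Its nitrogen N8 carries a methyl group and a formal positive charge. N8 stands between two carbons: C2, which bears an ethyl group and is double-bonded to N8, and C4, a bare methylene end with the formal negative charge. The other molecule is `CO[C:3]#[C:5]C`. Its triple bond joins C3 and C5; C3 carries a methoxy group and C5 a methyl group.

So each molecule has two different ends, and there are two ways to pair them. On the methoxy-bearing carbon at substituted carbon path, drawn as `CC/[CH:2]=[N+:8](/C)[CH2-:4].CO[C:3]#[C:5]C>>CC[C@@H:2]1[N:8](C)[CH2:4][C:5](C)=[C:3]1OC`, the new bonds are C2-C3 and C4-C5. On the methoxy-bearing carbon at unsubstituted carbon path, drawn as `CC/[CH:2]=[N+:8](/C)[CH2-:4].CO[C:3]#[C:5]C>>CC[C@@H:2]1[N:8](C)[CH2:4][C:3](OC)=[C:5]1C`, the new bonds are C2-C5 and C4-C3. Either way two bonds form and a ring of five atoms closes. C2-N8 drops to a single bond, and the triple bond between C3 and C5 is drawn as a double bond in the product. `CC[C@H:2]1[C:3](OC)=[C:5](C)[CH2:4][N:8]1C` has its methoxy group on the ring carbon bonded to C2, and `CC[C@H:2]1[C:5](C)=[C:3](OC)[CH2:4][N:8]1C` has it on the ring carbon bonded to C4.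

What would one expect from these structures alone? The forecaster reasoned that the ethyl group on C2 would push occupied orbital density toward C4. It reasoned that C4 would then be the more nucleophilic end. The forecaster thought that the oxygen on C3 would put the larger coefficient of the empty orbital on C3. The forecaster expected that nucleophilic attack would prefer C3. Pairing C4 with C3 would leave the developing negative charge on C5 away from the oxygen lone pairs. The other pairing would put that charge on C3 beside the oxygen, and the forecaster judged that repulsive. The forecaster expected that this electronic matching would give the methoxy-bearing carbon at unsubstituted carbon path the lower barrier.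

What follows is electronic energy at ωB97M-V/def2-TZVP on geometries from B3LYP-D3(BJ)/def2-SVP in the gas phase, with each barrier counted from the separated molecules, wherever nothing else is named. The blind forecast that the methoxy-bearing carbon at unsubstituted carbon path would have the lower barrier does not hold: the barrier in electronic energy above the separated molecules at ωB97M-V/def2-TZVP//B3LYP-D3(BJ)/def2-SVP in the gas phase on the methoxy-bearing carbon at unsubstituted carbon path, 3.0 kcal/mol, and that on the methoxy-bearing carbon at substituted carbon path, 3.2 kcal/mol, are about the same.

Now we go to the saddle points, one pairing at a time. The bond orders are of Wiberg's kind, in the IAO basis, at B3LYP-D3(BJ)/def2-SVP. Take the pairing of C2 with C3: the optimised structure has lengths of 2.39 Å for C2-C3 and 2.73 Å for C4-C5 at the transition state of the methoxy-bearing carbon at substituted carbon path. C2-C3 has covered 19% of the way to its product bond order, and C4-C5 has covered 15% of the way to its product bond order. For the pairing of C2 with C5 the calculation finds lengths of 2.72 Å for C2-C5 and 2.41 Å for C4-C3 at the transition state of the methoxy-bearing carbon at unsubstituted carbon path. C2-C5 has covered 14% of the way to its product bond order, and C4-C3 has covered 19% of the way to its product bond order. Setting each pair of distances side by side, C4-C5 at the transition state of the methoxy-bearing carbon at substituted carbon path, 2.73 Å, is longer than C2-C3, 2.39 Å, and C2-C5 at the transition state of the methoxy-bearing carbon at unsubstituted carbon path, 2.72 Å, is longer than C4-C3, 2.41 Å. As for the place of these saddle points on the way to the ring, the transition state is early in both paths.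

We turn back to the heights of the two saddle points, where the barrier in electronic energy above the separated molecules at ωB97M-V/def2-TZVP//B3LYP-D3(BJ)/def2-SVP in the gas phase of the methoxy-bearing carbon at substituted carbon path and that of the methoxy-bearing carbon at unsubstituted carbon path lie 0.2 kcal/mol apart, which counts as about the same. The methoxy-bearing carbon at unsubstituted carbon path and the methoxy-bearing carbon at substituted carbon path lie too close to name a winner. Beyond the saddle points lie the two rings, and for them the reaction energy in electronic energy between the separate, relaxed molecules of the two sides at ωB97M-V/def2-TZVP//B3LYP-D3(BJ)/def2-SVP in the gas phase on the methoxy-bearing carbon at unsubstituted carbon path, -92.1 kcal/mol, is higher than that on the methoxy-bearing carbon at substituted carbon path, -93.3 kcal/mol. Last we go back to the barriers, and the barrier in electronic energy above the separated molecules at B3LYP-D3(BJ)/def2-SVP in the gas phase on the methoxy-bearing carbon at unsubstituted carbon path, 0.3 kcal/mol, and that on the methoxy-bearing carbon at substituted carbon path, 0.4 kcal/mol, are about the same.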